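Question: which bonds have to be made and broken in `C[B:5](C)[CH2:3][C:8](c1c(F)c(F)c(F)c(F)c1F)=[O:4]>>C[B:5](C)[O:4][C:8](c1c(F)c(F)c(F)c(F)c1F)=[CH2:3]`, and what molecule stands on each side of the step?

B5-O4 has to be made and B5-C3 has to be broken. The step drawn here, read from left to right, is a 1,3-shift of boron from carbon to oxygen in an alpha-boryl ketone.

The reactant is a ketone. Its carbonyl carbon C8 is double-bonded to O4 and carries two carbon substituents: a pentafluorophenyl ring and the methylene carbon C3. That ring is six-membered and all carbon, with a fluorine on each of the five ring carbons that are not bonded to C8. C3 bears two hydrogens and is joined to C8 on one side and to B5 on the other. B5 has three bonds in the reactant, one to C3 and one to each of two methyl groups. O4 has C8 as its sole partner.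

The product is a boron enolate and an isomer of the reactant; neither molecule carries a formal charge. In the product, O4 has two partners, C8 and B5, and forms the link between the boron and the carbon skeleton. B5 is bonded to O4 and to two methyl groups, and its bond to C3 is lost. C8-O4 drops to a single bond, and C3-C8 rises to a double bond. C3 is now a methylene end, with two hydrogens and C8 as its only neighbours. C8 bears C3, O4 and the pentafluorophenyl ring.

Both levels are run on one set of geometries, from B3LYP-D3(BJ)/def2-SVP; a reaction energy is the difference between the reactant and the product, each at its lowest located minimum; all energies are electronic energies in the gas phase. This step's reaction energy is -19.8 kcal/mol at M06-2X/def2-TZVP and -17.0 kcal/mol at ωB97M-V/def2-TZVP: a shift of +2.8 kcal/mol. For this class (68 counted steps), shifts run from +2.5 kcal/mol to +3.6 kcal/mol in eight cases of ten, with a median of +2.8 kcal/mol; this step is among those counted and lies inside that span. As to a further step of the class, add 2.8 kcal/mol to its reaction energy at M06-2X/def2-TZVP to estimate the one at ωB97M-V/def2-TZVP, give or take 0.8 kcal/mol (how far that span reaches from its median); such a margin covers the move from one level to the other and says nothing of the error left at the second. Worked on this step, -19.8 kcal/mol plus 2.8 kcal/mol makes -17.0 kcal/mol: the value at ωB97M-V/def2-TZVP, to the tenth.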